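On seeing `Clc1cccc(-c2cc[n:2]cc2)c1.[CH2:5]1[O:9][O:3]1>>Clc1cccc(-c2cc[n+:2]([O-:9])cc2)c1.[CH2:5]=[O:3]`, the first thought would be of one oxygen atom passing from a three-membered ring to the lone pair of a pyridine nitrogen. The step drawn here, read from left to right, is an oxidation of a pyridine at nitrogen to its N-oxide by a dioxirane. Partner A is `Clc1cccc(-c2cc[n:2]cc2)c1`, which bears N2, and partner B is `[CH2:5]1[O:9][O:3]1`, which bears O3, C5 and O9. In the drawing, O9, O3 and C5 make up the three-membered ring of partner B, while N2 belongs to the six-membered ring of partner A, which carries a chlorophenyl group on the ring carbon opposite N2. N2-O9 forms, O9-O3 breaks and O9-C5 breaks. O3-C5 rises to a double bond, and C5 with O3 leaves as `C=O`.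

The forecaster pictured N2 attacking O9 along the axis of the peroxide bond. It reasoned that the collapse of the ring to a carbonyl should supply a large driving force. The forecaster concluded that the transition state should come early, before the midpoint of the reorganization. The aryl group on the pyridine was thought to pull modestly on N2 and to raise the barrier slightly. The forecaster judged the parent dioxirane open to approach at O9 and its peroxide bond easily polarized. The forecaster inferred the size of the barrier from these points. The forecaster pictured N2-O9 still long at the saddle point and O9-O3 stretched only moderately.

The setting, unless another is named: electronic energy with zero-point energy, ωB97M-V/def2-TZVP//B3LYP-D3(BJ)/def2-SVP, the gas phase, with a barrier measured from the separated molecules. The path runs in one stage, and the saddle point carries a single imaginary frequency of 459i cm-1. The step as a whole comes to a -28.2 kcal/mol reaction energy between the separate, relaxed molecules of the two sides, in electronic energy with zero-point energy at ωB97M-V/def2-TZVP//B3LYP-D3(BJ)/def2-SVP in the gas phase.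

How high is the climb? The calculation first gives a 10.1 kcal/mol barrier above the separated molecules, in electronic energy at B3LYP-D3(BJ)/def2-SVP in the gas phase. That height breaks down by partner: the 1.5 kcal/mol of electronic energy to distort partner A, the 33.0 kcal/mol of electronic energy to distort partner B and the electronic interaction energy of -24.4 kcal/mol between them add up to the barrier of 10.1 kcal/mol in electronic energy above the separated molecules at B3LYP-D3(BJ)/def2-SVP in the gas phase. At the top of the path in the setting named above stands a 20.7 kcal/mol barrier above the separated molecules, in electronic energy with zero-point energy at ωB97M-V/def2-TZVP//B3LYP-D3(BJ)/def2-SVP in the gas phase. The blind forecast of 9.0 kcal/mol for the barrier in electronic energy with zero-point energy above the separated molecules at ωB97M-V/def2-TZVP//B3LYP-D3(BJ)/def2-SVP in the gas phase was 11.7 kcal/mol too low.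

What do the bonds look like at the saddle point? The new bond to nitrogen ends the path with N2-O9 at 1.27 Å at the product end of the path. The optimised saddle point has N2-O9 at 1.77 Å at the transition state. The forecast of 2.05 Å for N2-O9 was 0.28 Å too long.

Now the peroxide bond, which starts from O9-O3 at 1.49 Å at the reactant end of the path. In the computed saddle point one finds O9-O3 at 1.95 Å at the transition state. The forecast of 1.85 Å for O9-O3 was 0.10 Å too short, which counts as a hit. The breaking bond to carbon has O9-C5 at 1.38 Å at the reactant end of the path and O9-C5 at 1.45 Å at the transition state.

Where does the charge stand? By bond order is meant the Wiberg bond order in the IAO basis, by charge the IAO charge, at B3LYP-D3(BJ)/def2-SVP. On the nitrogen side, N2 carries -0.29 e on N2 at the reactant end of the path and -0.01 e on N2 at the transition state. The departing oxygen O3 carries -0.23 e on O3 at the reactant end of the path and -0.48 e on O3 at the transition state. Between the molecules, partner A has given up 0.48 e of charge at the transition state. Across the frontier orbitals of the two separate partners, the gap from the HOMO of partner A to the LUMO of partner B at B3LYP-D3(BJ)/def2-SVP, 6.1 eV, and the gap from the HOMO of partner B to the LUMO of partner A at B3LYP-D3(BJ)/def2-SVP, 5.9 eV, are about the same.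

How far have the bonds come? N2-O9 has made 40% of its change in bond order at the transition state, O9-O3 has made 55% of its change in bond order, and O9-C5 has made 13% of its change in bond order. Over the set of bonds, the three forming and breaking bonds have made 36% of their change in bond order on average. The blind forecast that the transition state would be early holds: the transition state is early.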